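The forecaster had the drawn structures, the list of bonds that change, the method and the medium in front of it, and no number from the calculation. What anyone can read from the drawing is this: partner A is `O=[CH:5]C[C:2](=[O:4])O`, which bears C2, O4, C5 and H5, and partner B is `[NH3:3]`, which bears N3 and H3. In partner A an aldehyde group and a carboxylic acid group are joined through one methylene carbon. The aldehyde hydrogen H5 leaves C5, so C5-H5 breaks and C2-H5 forms at the acid carbon. The nitrogen of partner B attaches to the aldehyde carbon, so C5-N3 forms. One hydrogen of partner B goes over to the acid carbonyl oxygen: N3-H3 breaks and O4-H3 forms. The product `[NH2:3][C:5](=O)C[CH:2](O)[OH:4]` carries a primary amide where the aldehyde was, and a carbon with two hydroxyl groups where the acid was. The reacting atoms C5, H5, C2, O4, H3 and N3 close a ring of six atoms at the transition state.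

The forecaster judged the transfer of H5 as a hydride to be the hardest part. It reasoned that the acid carbon should take up a hydride reluctantly, because its hydroxyl group stabilises the carbonyl. It thought that the aldehyde would give up H5 readily only once the nitrogen had begun to add at C5. The forecaster argued that tying three bond-forming events into one ring would be costly, and on that reasoning it expected a high barrier. For the geometry, the forecaster assumed that a hydride passing between two carbons would sit near the midpoint, with C2-H5 expected to be somewhat stretched beyond that. The proton transfer from nitrogen to oxygen was thought to be the easier event, so N3-H3 should be only moderately stretched. From a hydride pictured midway and a partly made bond to nitrogen, the forecaster concluded that the transition state would lie centrally on the path.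

Now to the optimised saddle point, beginning with the travelling hydride. On the side it leaves, the structure has C5-H5 measuring 1.12 Å at the reactant end of the path and C5-H5 measuring 1.66 Å at the transition state. On the side it goes to, the calculation finds C2-H5 measuring 1.55 Å. The forecast of 1.40 Å for C2-H5 was 0.15 Å too short, which counts as a hit. The proton on nitrogen comes next, with N3-H3 measuring 1.02 Å at the reactant end of the path and N3-H3 measuring 1.13 Å at the transition state. For this bond, the forecast of 1.20 Å for N3-H3 was 0.07 Å too long, which counts as a hit. The two remaining contacts of the ring are C5-N3 measuring 1.56 Å and O4-H3 measuring 1.43 Å.

How far has each bond come? A word on definitions: the charges are IAO charges and the bond orders are of Wiberg's kind, in the IAO basis, at B3LYP-D3(BJ)/def2-SVP. Around the aldehyde carbon, C5-H5 stands at 66% of its change in bond order at the transition state, and C5-N3 stands at 63% of its change in bond order. At the acid carbon, C2-H5 stands at 45% of its change in bond order. For the proton, N3-H3 stands at 32% of its change in bond order, while O4-H3 stands at 29% of its change in bond order. Over the whole ring, on average the several forming and breaking bonds stand at 47% of their change in bond order. As to where the saddle point lies on the path, the blind forecast that the transition state would be central holds: the transition state is central.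

What remains is the height of the climb. By convention, energies are given in electronic energy at ωB97M-V/def2-TZVP//B3LYP-D3(BJ)/def2-SVP in the gas phase, unless something else is named, and a barrier is counted from the complex of the two partners. Taking the molecules apart at the saddle point, the 93.9 kcal/mol of electronic energy to distort partner A, the 7.7 kcal/mol of electronic energy to distort partner B and the electronic interaction energy of -54.7 kcal/mol between them add up to the barrier of 46.9 kcal/mol in electronic energy above the separated molecules at B3LYP-D3(BJ)/def2-SVP in the gas phase. From the complex, the computed result is a barrier of 63.3 kcal/mol in electronic energy above the complex of the two partners at ωB97M-V/def2-TZVP//B3LYP-D3(BJ)/def2-SVP in the gas phase. The blind forecast of 48.0 kcal/mol for the barrier in electronic energy above the complex of the two partners at ωB97M-V/def2-TZVP//B3LYP-D3(BJ)/def2-SVP in the gas phase was 15.3 kcal/mol too low.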